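`C[C:9](=[O:5])[CH:1]=[C:6]=[O:4].C1CC1[CH:7]=[O:10]>>C[C:9]1=[CH:1][C:6](=[O:4])[O:10][C@H:7](C2CC2)[O:5]1`

`Cl[C:9]([CH:1]=[C:6]=[O:4])=[O:5].C1CC1[CH:7]=[O:10]>>Cl[C:9]1=[CH:1][C:6](=[O:4])[O:10][C@@H:7](C2CC2)[O:5]1`

Read from left to right, both reactions drawn here are of one class: each is a [4+2] cycloaddition of an alpha-oxoketene with a carbonyl compound to a 1,3-dioxin-4-one.

One swap separates the two drawings: the methyl member has a methyl group on C9, and the chloro member has a chlorine atom on C9. Everything else in the reactants is shared. Each member starts from an alpha-oxoketene with C9, C1 and C6 in a row: C9 carries the carbonyl oxygen O5, C1 is the middle carbon with one hydrogen, and C6 is the ketene carbon, double-bonded to C1 and to O4. The partner in both is cyclopropanecarbaldehyde, with C7 double-bonded to O10 and a cyclopropyl group on C7.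

Two bonds form in each reaction: O5-C7 and C6-O10. No bond breaks outright, and no atom leaves. O5-C9, C1-C6 and C7-O10 each drop to a single bond, while C9-C1 rises to a double bond. The changed group stands on C9, which is in neither new bond; C9 is bonded directly to O5, one end of O5-C7.

The products are six-membered rings. O5 and O10 flank C7, which keeps its hydrogen and its cyclopropyl group, and C6 holds O4 as the ring carbonyl. The ring double bond runs between C9 and C1, with the methyl group or the chlorine atom on C9.

The geometries come from B3LYP-D3(BJ)/def2-SVP for both levels; which barrier is the lower is said only for gaps over 1.0 kcal/mol; the numbers compared are electronic energies in the gas phase; the two barriers have the same kind of zero: the separated molecules.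

The barriers at M06-2X/def2-TZVP are 4.0 kcal/mol for the methyl member and 2.8 kcal/mol for the chloro member; the chloro member's is the lower by 1.2 kcal/mol.

For the methyl member the barrier at ωB97M-V/def2-TZVP is 3.0 kcal/mol, for the chloro member it is 2.4 kcal/mol: the two lie 0.6 kcal/mol apart, too close to call.

Set against M06-2X/def2-TZVP, ωB97M-V/def2-TZVP moves the methyl member's barrier by -1.0 kcal/mol and the chloro member's by -0.4 kcal/mol; the gap between the two, counted as the chloro member's barrier less the methyl member's, changes from -1.2 kcal/mol to -0.6 kcal/mol, by 0.6 kcal/mol.

With 628 pairs of 377 reactions of this class counted, by size, the median move is 1.3 kcal/mol for a barrier and 0.3 kcal/mol for a gap, and eight gaps of ten move by 0.6 kcal/mol or less; the order that is called at M06-2X/def2-TZVP, in 302 pairs, stands at ωB97M-V/def2-TZVP in 245, is turned round in none and is too close to call in 57; this pair is one of those counted.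

Where a further pair of the class comes in, take the gap at M06-2X/def2-TZVP as the estimate of the gap at ωB97M-V/def2-TZVP, usually to within 0.6 kcal/mol; a single barrier is another matter: its median move, 1.3 kcal/mol, is at least twice the gap's, 0.3 kcal/mol; these numbers are on the change of level alone, not on how true either level is.

With 0.6 kcal/mol, the move of this pair's gap lies within the allowance of 0.6 kcal/mol; the order of the two is called at M06-2X/def2-TZVP and too close to call at ωB97M-V/def2-TZVP.

How often such an estimate holds was counted on some computed cases of the class; for further cases it may hold less often.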